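Student: Which bonds have to change in `C[C:7](=[O:1])/[CH:3]=[C:5](/c1ccc(Cl)cc1)[CH3:9]>>C/[C:7]([OH:1])=[CH:3]/[C:5](c1ccc(Cl)cc1)=[CH2:9]`, and how high is the barrier for that change?

Tutor: The bond to make is H9-O1, and the bond to break is H9-C9. As drawn, from left to right, this step is a [1,5] sigmatropic shift of hydrogen from a methyl group, cis to the carbonyl group, to the oxygen of an enone or enal, giving a dienol. Take the reactant atom by atom. C7 is the carbonyl carbon: it holds O1 by a double bond, carries a methyl group of its own and is joined to C3. C3 bears one hydrogen and is double-bonded to C5. C5 bears a phenyl ring with chlorine para to the point of attachment, and it also bears the methyl carbon C9, whose three hydrogens include H9. As H9 passes from C9 to O1, the double bonds of the chain between them change places. C7-O1 drops to a single bond. C3-C7 rises to a double bond. C5-C3 drops to a single bond. C9-C5 rises to a double bond. The product is a dienol in which O1 bears the former H9 as a hydroxyl group on C7 and C9 is a methylene end on C5.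

Counted from the reactant at its lowest located minimum: electronic energies, gas phase, geometries from B3LYP-D3(BJ)/def2-SVP throughout. From B3LYP/def2-SVP to B3LYP-D3(BJ)/def2-SVP this step's barrier goes from 26.4 kcal/mol to 26.1 kcal/mol: by -0.3 kcal/mol. The median move among 225 steps of its class computed alike is -0.3 kcal/mol; eight of ten moves range from -0.6 kcal/mol to +0.2 kcal/mol: this step lies inside that span. Little comes from the class's median move, -0.3 kcal/mol, so look to the allowance; the class's median added to the barrier at B3LYP/def2-SVP estimates the barrier at B3LYP-D3(BJ)/def2-SVP for a next step computed alike, 0.5 kcal/mol being the allowance: eight of ten or more of the steps counted came within the allowance. With nothing added this step's barriers at B3LYP/def2-SVP and at B3LYP-D3(BJ)/def2-SVP lie 0.3 kcal/mol apart; the class's median added gives a sum of 26.1 kcal/mol, 0.0 kcal/mol away: within the allowance. This step is one of the 225 steps counted.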